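In `FC(F)(F)[C:8]([O:2][C@@H:7](C1CC1)[CH:1]=[CH2:6])=[NH:9]>>FC(F)(F)[C:8](=[O:2])[NH:9][CH2:6]/[CH:1]=[CH:7]\C1CC1` the bond N9-C6 has to be made and the bond O2-C7 has to be broken. As drawn, from left to right, this step is a [3,3]-sigmatropic rearrangement of an allylic imidate to an amide (the Overman type).

What does the starting molecule carry at these atoms? Its central carbon C8 bears the trifluoromethyl group, a double bond to N9 and a single bond to O2. N9 bears one hydrogen. O2 leads on to C7, a stereocentre that bears one hydrogen, a cyclopropyl group and C1. C1 is joined by a double bond to C6, the methylene end of the vinyl group. The cyclopropyl group is a ring of three carbons, and it stays on C7 throughout.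

How are the reacting atoms connected? N9, C8, O2, C7, C1 and C6 make an open chain, with N9 and C6 at its two ends. The new bond N9-C6 joins those ends, and O2-C7 within the chain is lost. At the saddle point the reacting atoms form a ring of six atoms, in the shape of a chair.

What becomes of the remaining bonds of the chain? C8-O2 rises to a double bond and N9-C8 drops to a single bond. C7-C1 rises to a double bond and C1-C6 drops to a single bond.

What is new in the product? In `[O:2]=[C:8]([NH:9][CH2:6]/[CH:1]=[CH:7]\C1CC1)C(F)(F)F` C8 is the carbonyl carbon of an amide, double-bonded to O2 and single-bonded to N9. N9 now bears C6 as well as its hydrogen. C7 is an alkene carbon bearing one hydrogen and the cyclopropyl group, which stands on the same side of the new double bond as C6.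

Both barriers are electronic energies in the gas phase, counted from the reactant at its lowest located minimum, on geometries from B3LYP-D3(BJ)/def2-SVP. At B3LYP/def2-SVP this step's barrier is 33.9 kcal/mol, at B3LYP-D3(BJ)/def2-SVP 30.4 kcal/mol: a move by -3.5 kcal/mol. Among the 85 steps of its class computed alike the median move is -3.4 kcal/mol; between -5.6 kcal/mol and -2.1 kcal/mol lie eight of ten: this step lies inside that span. In eight of ten or more of these steps the class's median, added to the barrier at B3LYP/def2-SVP, gave the barrier at B3LYP-D3(BJ)/def2-SVP to within 2.2 kcal/mol: on a next step of the class computed alike allow for that much. For this step too the sum came within the allowance: 30.5 kcal/mol, 0.1 kcal/mol from its barrier at B3LYP-D3(BJ)/def2-SVP; without the median added the miss is 3.5 kcal/mol; this step is one of the 85 steps counted.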